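The question: for `C=[C:4]=[CH2:3].CC(O)[CH2:2][CH3:6]>>C=[CH:4][CH3:3].CC(O)[CH:2]=[CH2:6]`, which bonds have to be made and broken, what sits at the reacting atoms, and what do two kinds of calculation on one set of geometries say of the barrier of this step and of its class?

C3-H6 and C4-H2 have to be made, and C6-H6 and C2-H2 have to be broken. A class means here the same pattern of bonds that form, break or change their order, between the same elements; its members are steps of two public data sets, computed anew.

Two molecules enter. One is the allene `C=[C:4]=[CH2:3]`, a chain of three carbons joined by two double bonds. Its central carbon, C4, carries no hydrogen and is doubly bonded to C3 and to a second methylene end that stands outside the list of changing bonds. C3 is a methylene end with two hydrogens. The other molecule is the secondary alcohol `[CH3:6][CH2:2]C(C)O`, a chain of four carbons with a hydroxyl group on the second carbon. C6 is the methyl end of that chain and carries H6 beside two further hydrogens. C2 is the methylene group next to it and carries H2 beside one further hydrogen. Its other neighbour is the carbon that bears the hydroxyl group, a hydrogen and a second methyl group.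

H6 passes from C6 to C3, and H2 passes from C2 to C4. At the saddle point the reacting atoms C3, C4, H2, C2, C6 and H6 form a ring of six atoms. C2-C6 rises to a double bond, which gives the unsaturated alcohol `[CH2:6]=[CH:2]C(C)O`. C3-C4 drops to a single bond, which leaves propene `C=[CH:4][CH3:3]`, with C3 now a methyl group and C4 bearing the former H2.

Counted from the separated molecules: electronic energies, gas phase, geometries from B3LYP-D3(BJ)/def2-SVP throughout. This step's barrier is 49.3 kcal/mol at B3LYP/def2-SVP and 43.4 kcal/mol at B3LYP-D3(BJ)/def2-SVP: it moves by -5.9 kcal/mol. Among the 71 steps of its class computed alike the median move is -5.7 kcal/mol; between -6.9 kcal/mol and -4.7 kcal/mol lie eight of ten: this step lies inside that span. Add the class's median to a barrier at B3LYP/def2-SVP: in eight of ten or more of these steps the sum lay within 1.2 kcal/mol of the barrier at B3LYP-D3(BJ)/def2-SVP; on a next step of the class allow for as much. This step's own sum, 43.6 kcal/mol, misses its barrier at B3LYP-D3(BJ)/def2-SVP by 0.2 kcal/mol: within the allowance; with nothing added the two barriers lie 5.9 kcal/mol apart; this step is one of the 71 steps counted.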